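`Fc1ccc[c:6]([N:5]=[N+:9]=[N-:2])[n:8]1>>Fc1ccc[c:6]2[n:5][n:9][n:2][n:8]12`

`c1cc(-c2ccoc2)[n:8][c:6]([N:5]=[N+:9]=[N-:2])c1>>c1cc(-c2ccoc2)[n:8]2[n:2][n:9][n:5][c:6]2c1`

Read from left to right, both reactions drawn here are of one class: each is an azide-tetrazole ring closure.

The fluoro member and the 3-furyl member differ at one ring carbon: it bears a fluorine atom in the fluoro member and a 3-furyl group in the 3-furyl member. The rest of the two drawings is identical. Each reactant is a pyridine ring with an azide chain on C6, the carbon bonded to the ring nitrogen N8. The chain runs from N5, attached to C6, through N9, which carries a formal positive charge, to the terminal N2, which carries a formal negative charge. The varied group stands on the other carbon bonded to N8, next to an atom that gains a bond. In both reactions one bond forms, N8-N2, and no bond breaks. N8-N2 closes a five-membered ring of N8, N2, N9, N5 and C6. C6-N5 gains double-bond character, and N9-N2, drawn double in the azide, becomes a bond of the new ring. Each product is a tetrazole ring fused to the six-membered ring, the two rings sharing C6 and N8, and it carries no formal charges as drawn.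

The energies at both levels rest on the geometries optimised at B3LYP-D3(BJ)/def2-SVP; a barrier means, for both members, the height above the reactant at its lowest located minimum; two barriers that lie 1.0 kcal/mol or less apart count as too close to call; electronic energy and the gas phase hold for every barrier here.

At M06-2X/def2-TZVP one finds a barrier of 27.0 kcal/mol for the fluoro member and of 22.8 kcal/mol for the 3-furyl member: the 3-furyl member has the lower one, by 4.2 kcal/mol.

At ωB97M-V/def2-TZVP the calculation gives 23.5 kcal/mol for the fluoro member and 19.5 kcal/mol for the 3-furyl member; the 3-furyl member's is the lower by 4.0 kcal/mol.

With the change of level the fluoro member's barrier moves by -3.5 kcal/mol and the 3-furyl member's by -3.3 kcal/mol; the gap, the 3-furyl member's barrier less the fluoro member's, goes from -4.2 kcal/mol to -4.0 kcal/mol: a move of 0.2 kcal/mol.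

For the 424 pairs counted in this class, which 368 reactions make up, the median size of a barrier's move is 3.5 kcal/mol, that of a gap's move 0.1 kcal/mol; 0.1 kcal/mol or less holds for eight of ten gaps; counted over the 58 pairs whose gap is called at M06-2X/def2-TZVP: the same order at ωB97M-V/def2-TZVP in 51, the other order in none, too close to call in 7; this pair is one of those counted.

Turning to a further pair of the class, take the gap at M06-2X/def2-TZVP as the estimate of the gap at ωB97M-V/def2-TZVP, usually to within 0.1 kcal/mol; the barriers themselves move at least twice as far: 3.5 kcal/mol in the median against 0.1 kcal/mol; these numbers are on the change of level alone, not on how true either level is.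

The gap of this pair moves by 0.2 kcal/mol, which lies beyond the 0.1 kcal/mol of eight in ten; and the order stands: the lower barrier is the 3-furyl member's at M06-2X/def2-TZVP and at ωB97M-V/def2-TZVP.

How often such an estimate holds was counted on some computed cases of the class; for further cases it may hold less often.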